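Question: which bonds have to be made and broken in `C/[N:7]=[N+:8](\C)[N-:9]C(=O)C(F)(F)F.C1CC1[CH:2]=[CH2:4]>>C[N:7]1[N:8](C)[N:9](C(=O)C(F)(F)F)[C@@H:2](C2CC2)[CH2:4]1`, and what barrier does the calculation give for this step?

As drawn, from left to right, this step is a 1,3-dipolar cycloaddition of an azimine to an alkene.

N7-C4 and N9-C2 form, each joining atoms that start in separate molecules. N7-N8 drops to a single bond, and C4-C2 drops to a single bond. No pair of atoms comes apart.

One molecule, `C/[N:7]=[N+:8](\C)[N-:9]C(=O)C(F)(F)F`, is an open chain of three nitrogens. N7 carries a methyl group and is doubly bonded to N8. N8, the middle atom, carries a methyl group of its own and a formal positive charge. N9 carries a formal negative charge and the trifluoroacetyl group, attached through its carbonyl carbon.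

The other molecule, `[CH2:4]=[CH:2]C1CC1`, is an alkene. C4 is its methylene end, with two hydrogens, and is the partner of N7. C2 has one hydrogen and the cyclopropyl group, and is the partner of N9.

The product, `C[N:7]1[CH2:4][C@H:2](C2CC2)[N:9](C(=O)C(F)(F)F)[N:8]1C`, has a five-membered ring of N7, N8, N9, C2 and C4, with three adjacent nitrogens and two adjacent carbons. Neither formal charge remains in the drawing, and N8 has single bonds to N7, to N9 and to its methyl group. C2 is a stereocentre as drawn, carrying hydrogen, the cyclopropyl group, C4 and N9.

The zero of every barrier is the separated molecules; barriers are told in electronic energy, at B3LYP-D3(BJ)/def2-SVP; a solvent model enters by single points alone, on the geometries optimised in the gas phase. The barrier of this step is 2.4 kcal/mol in the gas phase, 7.4 kcal/mol in a conductor-like polarizable continuum model of acetonitrile, and the shift is +5.0 kcal/mol. In the class as counted, 203 steps, this change of medium moves the barrier by +4.1 kcal/mol in the median; +1.7 kcal/mol to +6.3 kcal/mol covers eight of ten steps; this step is one of the counted; it lies within that span. Turning to a further step of this class, add 4.1 kcal/mol to its barrier in the gas phase to estimate the one in the conductor-like model of acetonitrile; that estimate has a margin of 2.4 kcal/mol, the span's greatest distance from the median; such a margin leaves the continuum model's own error aside; with 2.4 kcal/mol of margin on 4.1 kcal/mol, eight cases of ten share the sign of the shift, while its size runs from +1.7 kcal/mol to +6.3 kcal/mol. This step's barrier by the rule is 2.4 kcal/mol plus 4.1 kcal/mol, which is 6.5 kcal/mol; the calculation in the conductor-like model of acetonitrile gives 7.4 kcal/mol, so that 0.9 kcal/mol lies between the two, inside the margin; without the 4.1 kcal/mol of the rule the gap is 5.0 kcal/mol. The transition state computed for this step is the exo one. On the same geometries the more reliable ωB97M-V/def2-TZVP gives this step a gas-phase barrier of 11.3 kcal/mol.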